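`C[Si](C)(C)[C@@H:3]1[C:2](=O)[CH:8]=[C:7]1C1CC1`

One bond has to be broken, C2-C3, and three bonds around it change their order in the same step: C2-C8 rises to a double bond, C7-C3 rises to a double bond, and C8-C7 drops to a single bond. No pair of atoms that is unbonded in the reactant becomes bonded in the product, so the four carbons remain one connected chain, in the sequence C2, C8, C7, C3. The whole change is written `C[Si](C)(C)[C@@H:3]1[C:2](=O)[CH:8]=[C:7]1C1CC1>>C[Si](C)(C)/[CH:3]=[C:7](\C1CC1)[CH:8]=[C:2]=O`.

The reactant, `C[Si](C)(C)[C@@H]1C(=O)C=C1C1CC1`, is a ketone built on a ring of four carbon atoms, and that ring holds one carbon-carbon double bond. In the labelled form, `C[Si](C)(C)[C@@H:3]1[C:2](=O)[CH:8]=[C:7]1C1CC1`, the ring runs from C2 to C3, on to C7 and C8, and back to C2. C2 is the carbonyl carbon. C3 is a stereogenic centre and carries one hydrogen and a trimethylsilyl group. C7 carries a cyclopropyl group. C8 carries one hydrogen and stands between C7 and the carbonyl carbon.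

The product, `C[Si](C)(C)/C=C(/C=C=O)C1CC1`, is open-chained: the ring of four carbon atoms is gone, and the cyclopropyl group keeps its own ring of three. In the labelled form, `C[Si](C)(C)/[CH:3]=[C:7](\C1CC1)[CH:8]=[C:2]=O`, C3 stands at one end of the chain and keeps its hydrogen and the trimethylsilyl group, but it is no longer a stereogenic centre. C7 keeps the cyclopropyl group. C8 keeps its hydrogen. C2 stands at the other end of the chain and keeps its oxygen. As drawn, the trimethylsilyl group and the cyclopropyl group lie on the same side of the C7-C3 double bond, and C8 lies on the side opposite the trimethylsilyl group.

For this reaction's class there is a card, counted over 42 reactions that we computed ourselves; as drawn, each is an electrocyclic ring opening of a cyclobutenone to a vinylketene, and each has a path that joins its two ends; all of them are computed here along the path that forms the new stereogenic double bond in the (E) form, and have an alkyl group as their varied group. At ωB97M-V/def2-TZVP//B3LYP-D3(BJ)/def2-SVP in the gas phase, all energies are electronic; a barrier counts from the minimum at the reactant end of the path. On the card the middle eight tenths of the barriers run from 25.0 kcal/mol to 33.3 kcal/mol, around a median of 29.1 kcal/mol. Tried on its own members, each left out in turn, the median of the others misses the calculated barrier by 2.5 kcal/mol on the mean; 48% of these estimates lie within two kcal/mol. Left out in its turn, this reaction is given 29.1 kcal/mol. The barrier from the calculation itself is 27.5 kcal/mol. This barrier lies inside the span in which eight of ten of the card's barriers lie. At 1.6 kcal/mol too high, the estimate's miss is smaller than the card's mean error of 2.5 kcal/mol. At the saddle point, for C2-C3 the card's middle eight tenths run from 2.09 Å to 2.19 Å, the card's estimate is 2.11 Å, the calculated length 2.12 Å. By how far its bonds have changed, this is a central transition state.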